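`CC(=O)OC[C:2]1=[C:9](Cl)[C:7](=[O:4])[C:8](=[O:1])[O:10]1`

Start with O10-C8 and C8-C7, the two bonds to look for in `CC(=O)OC[C:2]1=[C:9](Cl)[C:7](=[O:4])[C:8](=[O:1])[O:10]1>>CC(=O)OC[C:2]([C:9](Cl)=[C:7]=[O:4])=[O:10].[C-:8]#[O+:1]`: which have to be broken, and what has to be made? The step drawn here, read from left to right, is a loss of carbon monoxide from a furan-2,3-dione to an alpha-oxoketene.

What is the reactant, `CC(=O)OC[C:2]1=[C:9](Cl)[C:7](=[O:4])[C:8](=[O:1])[O:10]1`? It holds a five-membered ring of four carbons and one oxygen. Walk round it with me. C2 carries the acetoxymethyl side chain and is joined by a double bond to C9. C9 bears the chlorine atom and is joined by a single bond to C7. C7 carries the carbonyl oxygen O4 and is joined by a single bond to C8. C8 carries the carbonyl oxygen O1 and closes the ring through a single bond to the ring oxygen O10, which is joined to C2. You therefore have two neighbouring carbonyl groups, at C7 and C8, and C8 stands between C7 and O10.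

Now, which bonds go? C8 has exactly two ring bonds, O10-C8 and C8-C7, and both break. C8 leaves the ring with O1 as `[C-:8]#[O+:1]`, carbon monoxide, and C8-O1 is drawn there as a triple bond. And what is made? Between atoms that were apart, nothing: the remaining changes are changes of order between atoms already joined. What is left of the ring opens into the chain `CC(=O)OC[C:2](=[O:10])[C:9](Cl)=[C:7]=[O:4]`. What is new in it? O10-C2 rises to a double bond, and C2 keeps its acetoxymethyl side chain. C9-C2 drops to a single bond. C7-C9 rises to a double bond, which gives the ketene unit, with the chlorine on C9 and O4 on C7.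

Barriers from the reactant at its lowest located minimum, in electronic energy, in the gas phase, on geometries optimised at B3LYP-D3(BJ)/def2-SVP. From B3LYP/def2-SVP to B3LYP-D3(BJ)/def2-SVP this step's barrier goes from 30.8 kcal/mol to 30.1 kcal/mol: by -0.7 kcal/mol. That move has a median of -0.5 kcal/mol in its class (219 steps computed alike) and runs from -1.0 kcal/mol to -0.2 kcal/mol in eight of ten: this step lies inside that span. The class's median move, -0.5 kcal/mol, is small: what counts on a next step of this class computed alike is the allowance: the barrier at B3LYP/def2-SVP with the median added came within 0.5 kcal/mol of the barrier at B3LYP-D3(BJ)/def2-SVP in eight of ten or more of these steps. This step's own sum, 30.3 kcal/mol, misses its barrier at B3LYP-D3(BJ)/def2-SVP by 0.2 kcal/mol: within the allowance.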